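`[N-:3]=[N+:9]=[O:2].CC(=O)OCC[C:7]#[CH:5]`

Two bonds have to be made, O2-C5 and N3-C7, and the labels on the drawn reaction mark their atoms: `[N-:3]=[N+:9]=[O:2].CC(=O)OCC[C:7]#[CH:5]>>CC(=O)OCC[c:7]1[n:3][n:9][o:2][cH:5]1`. As drawn, from left to right, this step is a 1,3-dipolar cycloaddition of nitrous oxide to an alkyne. On the left stands nitrous oxide, a chain of three atoms: N3 at one end with a formal negative charge, N9 in the middle with a formal positive charge, and O2 at the other end, with double bonds along the chain. The other molecule is a terminal alkyne. C5 and C7 share the triple bond, C5 carries a hydrogen, and C7 carries a chain of two methylene groups that ends at the oxygen of an acetate ester. On the right stands a single molecule, with a ring of five atoms running C7, N3, N9, O2, C5 and back to C7, and no formal charges as drawn. The new bond O2-C5 ties the oxygen end of nitrous oxide to the alkyne carbon with the hydrogen, and the new bond N3-C7 ties the nitrogen end to the alkyne carbon with the side chain. O2-N9 drops to a single bond. C5-C7 is a triple bond on the left and a ring bond on the right. No pair of atoms bonded on the left comes apart on the right. All energies are electronic energies in the gas phase; the geometries come from B3LYP-D3(BJ)/def2-SVP and stay the same at both levels; reaction energies are differences between the separate, relaxed molecules of the two sides. At B3LYP-D3(BJ)/def2-SVP this step's reaction energy is -45.9 kcal/mol; at B3LYP-D3(BJ)/def2-TZVP it is -39.7 kcal/mol; the shift is +6.2 kcal/mol. Among the 119 steps counted for this class, the median shift is +5.8 kcal/mol, with eight of ten between +5.3 kcal/mol and +6.3 kcal/mol; this step, one of those counted, lies inside that span. On a further step of the class, the class's rule gives that step's reaction energy at B3LYP-D3(BJ)/def2-TZVP as the one at B3LYP-D3(BJ)/def2-SVP plus 5.8 kcal/mol, usually to within 0.5 kcal/mol (how far that span reaches from its median); it is the shift's spread that the margin measures: how near either level comes to the true value is another matter. Worked on this step, -45.9 kcal/mol plus 5.8 kcal/mol makes -40.1 kcal/mol; the value computed at B3LYP-D3(BJ)/def2-TZVP is -39.7 kcal/mol, a gap of 0.4 kcal/mol, inside the margin; without the median shift the two values lie 6.2 kcal/mol apart.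

How often such an estimate holds was counted on some computed cases of the class; for further cases it may hold less often.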